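`[CH:5]#[N+:3][NH-:9].C/[N:4]=[CH:1]/CC(F)F`

Five atoms, C5, N3, N9, C1 and N4, make up the ring in which the bonds change in `[CH:5]#[N+:3][NH-:9].C/[N:4]=[CH:1]/CC(F)F>>C[N:4]1[CH:5]=[N:3][NH:9][C@H:1]1CC(F)F`. As drawn, from left to right, this step is a 1,3-dipolar cycloaddition of a nitrile imine to an imine. In the smaller molecule, C5 is triply bonded to N3, which carries the positive formal charge, while N9 carries the negative one and a hydrogen. The other molecule has a carbon-nitrogen double bond, N4-C1, with a methyl group on N4 and a difluoroethyl group on C1. Reading across the arrow, C5-N4 and N9-C1 are the two new bonds, C5-N3 drops to a double bond, and N4-C1 drops to a single bond.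

What, then, is the barrier to this step? Which kind of energy does one quote, and from which starting point does one count? Every answer below concerns one and the same saddle point. As a convention, unless something else is named, an energy here is an electronic energy at ωB97M-V/def2-TZVP on geometries from B3LYP-D3(BJ)/def2-SVP in the gas phase, and a barrier is counted from the separated molecules. For the step as drawn, the calculation arrives at a barrier in electronic energy above the separated molecules at ωB97M-V/def2-TZVP//B3LYP-D3(BJ)/def2-SVP in the gas phase that comes to 5.0 kcal/mol. Next in the series of energies comes a barrier in electronic energy with zero-point energy above the separated molecules at ωB97M-V/def2-TZVP//B3LYP-D3(BJ)/def2-SVP in the gas phase that comes to 6.5 kcal/mol. Then comes a barrier in enthalpy above the separated molecules at ωB97M-V/def2-TZVP//B3LYP-D3(BJ)/def2-SVP in the gas phase that comes to 5.9 kcal/mol.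

The free energy of activation is the difference in free energy between the saddle point and its starting point, the quantity that enters the rate constant of a step. For this saddle point the calculation finds a barrier in free energy (harmonic, 1 atm) above the separated molecules at ωB97M-V/def2-TZVP//B3LYP-D3(BJ)/def2-SVP in the gas phase that comes to 17.6 kcal/mol. The treatment of low modes yields a barrier in free energy (low modes after Grimme, 1 atm) above the separated molecules at ωB97M-V/def2-TZVP//B3LYP-D3(BJ)/def2-SVP in the gas phase that comes to 18.3 kcal/mol. A change of standard state leads to a barrier in free energy (harmonic, 1 M) above the separated molecules at ωB97M-V/def2-TZVP//B3LYP-D3(BJ)/def2-SVP in the gas phase that comes to 15.7 kcal/mol. The same change, applied with the treated low modes, leads to a barrier in free energy (low modes after Grimme, 1 M) above the separated molecules at ωB97M-V/def2-TZVP//B3LYP-D3(BJ)/def2-SVP in the gas phase that comes to 16.4 kcal/mol.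

All of these count from the separated molecules. Where else can the count begin? Counted from the complex of the two partners the barrier in electronic energy at B3LYP-D3(BJ)/def2-SVP in the gas phase is 7.0 kcal/mol higher than counted from the separated molecules. Keep basis-set superposition in mind: with a double-zeta basis, partners that sit close use each other's basis functions, so the complex and the saddle point both come out a few kcal/mol too low relative to the separated molecules. From that second starting point the calculation reaches a barrier in electronic energy above the complex of the two partners at ωB97M-V/def2-TZVP//B3LYP-D3(BJ)/def2-SVP in the gas phase that comes to 9.4 kcal/mol. On the free-energy side comes a barrier in free energy (harmonic, 1 atm) above the complex of the two partners at ωB97M-V/def2-TZVP//B3LYP-D3(BJ)/def2-SVP in the gas phase that comes to 11.8 kcal/mol.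

The path ends at `CN1C=NN[C@H]1CC(F)F`, a ring of five atoms. The step has a reaction energy in electronic energy between the minima at the two ends of the path at B3LYP-D3(BJ)/def2-SVP in the gas phase that comes to -51.8 kcal/mol. It also has a reaction energy in electronic energy between the minima at the two ends of the path at ωB97M-V/def2-TZVP//B3LYP-D3(BJ)/def2-SVP in the gas phase that comes to -58.0 kcal/mol.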